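`COC(=O)[C@@]1(NC(C)=O)C[C@H:9]2[CH:5]=[CH:8][C@@H:7]1[C:3](=O)[O:4]2`

Take C7-C3, C9-O4, O4-C3, C5-C9, C7-C8 and C8-C5 in `COC(=O)[C@@]1(NC(C)=O)C[C@H:9]2[CH:5]=[CH:8][C@@H:7]1[C:3](=O)[O:4]2>>O=[C:3]=[O:4].COC(=O)[C@@]1(NC(C)=O)C[CH:9]=[CH:5][CH:8]=[CH:7]1`: which of these bonds have to be broken, and which have to be made?

As drawn, from left to right, this step is a retro-Diels-Alder loss of carbon dioxide from the bicyclic adduct of a 2-pyrone and an alkene.

What is the reactant, then? You are looking at a bicycle with two bridgeheads, C7 and C9, each carrying one hydrogen. Three bridges join them. One is the lactone unit: C3, which carries the carbonyl oxygen, and the ring oxygen O4. One is the alkene unit, C5 and C8, with one hydrogen on each. The third is a two-carbon bridge: a methylene group on C9, and on C7 a carbon that bears the methyl ester group and the acetamido group.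

Which bonds break? Two of them: C7-C3 and C9-O4, the bonds that tie the lactone bridge to the bridgeheads. No new bond joins atoms that were apart in the reactant; what you make is extra bond order between partners already joined. O4-C3 rises to a double bond, and C3 and O4 leave as carbon dioxide. C5-C9 rises to a double bond, C7-C8 rises to a double bond, and C8-C5 drops to a single bond.

And the other product? It is a cyclohexadiene, a six-membered carbocycle. The ester and acetamido groups stand on its saturated ring carbon next to C7, and the methylene group lies between that carbon and C9.

The barriers told here are electronic energies, all at B3LYP-D3(BJ)/def2-SVP; a solvent model enters by single points alone, on the geometries optimised in the gas phase; the zero of every barrier is the reactant at its lowest located minimum. The barrier of this step is 28.5 kcal/mol in the gas phase, 27.8 kcal/mol in a conductor-like polarizable continuum model of toluene: a change of -0.7 kcal/mol. Across the 400 steps counted in this class, the same change of medium shifts the barrier by -0.9 kcal/mol in the median, and by -1.2 kcal/mol to -0.3 kcal/mol in eight of ten; this step belongs to those counted and lies within that span. As for a further step of this class, the barrier in the gas phase less 0.9 kcal/mol serves as the estimate of the one in the conductor-like model of toluene; the margin on that is 0.6 kcal/mol, the farthest that the span runs from its median; what the margin covers is the shift's spread among the counted steps, not a model's error; at 0.6 kcal/mol the margin is over half of the median's 0.9 kcal/mol: the rule says which way the barrier shifts rather than how far. On the present step 28.5 kcal/mol less 0.9 kcal/mol comes out at 27.6 kcal/mol; in the conductor-like model of toluene the calculation finds 27.8 kcal/mol; the gap, 0.2 kcal/mol, lies inside the margin; with nothing taken off the gap would be 0.7 kcal/mol. With the geometries unchanged, a better level, ωB97M-V/def2-TZVP, gives this step a gas-phase barrier of 35.6 kcal/mol.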